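Notes to self on the vinyl shift with ring closure, `C=[CH:6][NH:2]CC(O)[C:8](N)=[O:5]>>C=[CH:6][O:5][C:8]1(N)C(O)C[NH:2]1`.

Start with what sits where in `C=[CH:6][NH:2]CC(O)[C:8](N)=[O:5]`. N2 is a secondary amine nitrogen. On one side it carries the vinyl group through C6, on the other a methylene carbon. That methylene is joined to the carbon with the hydroxyl group, and that carbon is joined to C8, the carbonyl carbon of a primary amide. O5 is the carbonyl oxygen, and C8 also bears the amino group.

In `C=[CH:6][O:5][C:8]1(N)C(O)C[NH:2]1` the vinyl group stands on O5, and N2 is bonded to C8. The drawn product therefore has a ring of four atoms: N2, C8, the hydroxyl-bearing carbon and the methylene carbon. In bond terms: N2-C8 forms, C6-O5 forms, N2-C6 breaks, and C8-O5 drops to a single bond. The reacting atoms N2, C8, O5 and C6 make up a ring of four atoms at the transition state.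

What would one expect from the structures alone? The forecaster reasoned that the step gives up an amide for a small ring and a tetrahedral carbon. It reasoned that nothing from outside helps, neither a base nor a medium that would steady a charge, so the barrier should be very high. The forecaster judged the product to be much the poorer in energy, so the transition state was expected to be late. The forecaster thought that an oxygen bonding to C6 while nitrogen is still attached would be cheaper than a free vinyl fragment, so C6-O5 should change before N2-C6. It also expected the ring closure to trail the vinyl transfer, so that the path would run in two stages.

Conventions, so I do not mix things up when I reread this: the level is B3LYP-D3(BJ)/def2-SVP in the gas phase and the energies are given in electronic energy, unless something else is named; a barrier is counted from the minimum at the reactant end of the path. Also, bond orders are Wiberg bond orders in the IAO basis and charges are IAO charges.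

Now walk along the path. The thing to watch at the start is how close N2 already stands to C8, set against the gap from O5 to C6. In the calculation, 25% into the stretch of the path in which the bonds change, the electronic energy at B3LYP-D3(BJ)/def2-SVP in the gas phase stands at 53.5 kcal/mol above the minimum at the reactant end of the path; N2-C8 is 1.85 Å long (bond order 0.33), C6-O5 is 2.10 Å long (0.09), N2-C6 is 1.46 Å long (1.00).

Which bond goes first? On that, along the path N2-C8 changes before C6-O5. The same question for the bond that has to go: along the path N2-C8 changes before N2-C6. The blind forecast that the ring closure would trail the vinyl transfer therefore does not hold. For the remaining pair, the blind forecast that C6-O5 would change before N2-C6 along the path stays open: the calculation does not settle it.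

Where is the top? By the computed path, the transition state comes at 61% of the stretch of the path in which the bonds change. The blind forecast that the transition state would be late holds: judged by how far the bond changes have come, the transition state is late.

How high is it? The path's own top corresponds to a barrier in electronic energy above the minimum at the reactant end of the path at B3LYP-D3(BJ)/def2-SVP in the gas phase that comes to 88.1 kcal/mol. A single point on the same geometry yields a barrier in electronic energy above the minimum at the reactant end of the path at ωB97M-V/def2-TZVP//B3LYP-D3(BJ)/def2-SVP in the gas phase that comes to 84.2 kcal/mol. Against the height, the blind forecast of 55.0 kcal/mol for the barrier in electronic energy above the minimum at the reactant end of the path at B3LYP-D3(BJ)/def2-SVP in the gas phase came out 33.1 kcal/mol too low.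

About the way the changes are spread over the path: the blind forecast that the path would run in two stages does not hold: along the path the bonds change in one stage.

Finally the product end, where the thing to check is what remains between N2 and C6 and where the two new bonds stand: 97% into the stretch of the path in which the bonds change, the electronic energy at B3LYP-D3(BJ)/def2-SVP in the gas phase stands at 60.4 kcal/mol above the minimum at the reactant end of the path; N2-C8 is 1.46 Å long (bond order 0.96), C6-O5 is 1.42 Å long (0.95), N2-C6 is 2.16 Å long (0.10).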